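`C[N:9]1[CH2:6][C@:5](C)(c2cccc(C(F)(F)F)c2)[C:7]1=O`

Let's begin with what you can read straight off the drawing. The reactant holds a four-membered ring with one nitrogen and three carbons. Go round it with me: N9, C6, C5, C7 and back to N9. N9 carries a methyl group. C6 is a plain methylene carbon with two hydrogens. C5 is quaternary: besides its two ring neighbours it carries a methyl group and an aryl ring, and that aryl ring has a trifluoromethyl group in the meta position. C7 is the carbonyl carbon, bonded to N9 and C5 in the ring and to its oxygen outside it. So on one side of the ring stands an amide unit, N9 and C7, and on the opposite side an all-carbon unit, C6 and C5.

Here is the step as drawn: `C[N:9]1[CH2:6][C@:5](C)(c2cccc(C(F)(F)F)c2)[C:7]1=O>>C[N:9]=[C:7]=O.C[C:5](c1cccc(C(F)(F)F)c1)=[CH2:6]`. Compare the two sides of that arrow. You start with one molecule and you end with two. Two ring bonds break, C5-C7 and C6-N9. The carbonyl oxygen stays on C7 and the methyl group stays on N9, and in the isocyanate N9-C7 rises to a double bond. C5 keeps its methyl group and its aryl ring, and in the alkene C5-C6 rises to a double bond.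

The step drawn here, read from left to right, is a [2+2] cycloreversion of a beta-lactam to an alkene and an isocyanate. Along the path the bonds change in one stage.

Now for the path, and you need two conventions for it. The setting, unless another is named: electronic energy, B3LYP-D3(BJ)/def2-SVP, the gas phase, with a barrier measured from the minimum at the reactant end of the path. By bond order is meant the Wiberg bond order in the IAO basis.

Keep your eye on the two ring bonds that break, C5-C7 and C6-N9. The point at 27% of the stretch of the path in which the bonds change has an electronic energy at B3LYP-D3(BJ)/def2-SVP in the gas phase of 36.7 kcal/mol above the minimum at the reactant end of the path, with 1.64 Å for C5-C7 (bond order 0.79), 1.90 Å for C6-N9 (0.76).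

How high is the barrier to breaking C5-C7 and C6-N9? The climb comes out as a 55.2 kcal/mol barrier at B3LYP-D3(BJ)/def2-SVP in the gas phase, in electronic energy, above the minimum at the reactant end of the path. Beside it stands a 58.2 kcal/mol barrier at ωB97M-V/def2-TZVP//B3LYP-D3(BJ)/def2-SVP in the gas phase, in electronic energy, above the minimum at the reactant end of the path.

Where, on the way to breaking C5-C7 and C6-N9, does the transition state lie? Judged by how far the bond changes have come at the transition state, 64% on average (under 40% early, over 60% late), the transition state is late; the per cent of the stretch says where it lies on the way, which is another measure.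

Now look again at C5-C7 and C6-N9: what lengths do they reach next? The point at 64% of the stretch of the path in which the bonds change has an electronic energy at B3LYP-D3(BJ)/def2-SVP in the gas phase of 55.2 kcal/mol above the minimum at the reactant end of the path, with 1.97 Å for C5-C7 (bond order 0.38), 2.15 Å for C6-N9 (0.28). At 64% of that stretch the path is not yet at its end: the energy there lies 49.0 kcal/mol above the minimum at the product end of the path. For the whole step the calculation gives a 6.2 kcal/mol reaction energy at B3LYP-D3(BJ)/def2-SVP in the gas phase, in electronic energy, between the minima at the two ends of the path.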